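Here is today's step, so read it with me from left to right: `FC(F)(F)/[CH:5]=[CH:6]/[CH:3]=[CH2:8].O=C1C=CC(=O)[CH:1]=[C:4]1F>>O=C1C=CC(=O)[C@H:1]2[CH2:8][CH:3]=[CH:6][C@@H:5](C(F)(F)F)[C@@:4]12F`. A forecaster who saw these structures and nothing else would think first of the electronic match, and would call it poor. As drawn, from left to right, this step is a Diels-Alder reaction. Partner A is `[CH2:8]=[CH:3]/[CH:6]=[CH:5]/C(F)(F)F`, which bears C3, C5, C6 and C8, and partner B is `O=C1C=CC(=O)[C:4](F)=[CH:1]1`, which bears C1 and C4. Follow the labels and you can see what must change: C8-C1 forms and C5-C4 forms, C3-C6 rises to a double bond, and C8-C3, C6-C5 and C1-C4 each drop to a single bond.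

What would make the match poor? The trifluoromethyl group on C5 should drain density from partner A, and that would leave it a weak donor. Partner B should already be a strong acceptor, and the fluorine on C4 should add further inductive withdrawal. Such a pair was expected to face a barrier above that of a bare diene with the same partner B. Now look at the two ends. C5-C4 would join the carbon with the trifluoromethyl group to a fluorine-bearing carbon that becomes quaternary, and that end should form reluctantly. C8-C1 would join the bare methylene end to the unsubstituted ring carbon, and the forecaster judged that ring carbon the better site for attack. The forecaster expected C8-C1 to be fairly advanced at the transition state, with C5-C4 lagging. The forecaster concluded that the average of the two would put the position at central. It reasoned that the poor diene and the loaded end would push the barrier up.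

So what does the calculation do with these structures? Along the path the bonds change in one stage. Start with the distances between the reacting atoms, where the optimised saddle point has C8-C1 at 2.09 Å at the transition state. The forecast of 2.12 Å for C8-C1 was 0.03 Å too long, which counts as a hit. At the other end of the new ring you find C5-C4 at 2.39 Å. The forecast of 2.55 Å for C5-C4 was 0.16 Å too long. For scale, the finished bonds have C8-C1 at 1.53 Å at the product end of the path and C5-C4 at 1.55 Å.

How far have the bonds come? Bond orders are Wiberg bond orders in the IAO basis, at B3LYP-D3(BJ)/def2-SVP. The saddle point has C8-C1 with a bond order of 0.43 at the transition state and C5-C4 with a bond order of 0.27. Inside partner A you read C3-C6 with a bond order of 1.40, C8-C3 with a bond order of 1.41 and C6-C5 with a bond order of 1.49. The drawn double bond of partner B stands with C1-C4 with a bond order of 1.36. Put as progress, C8-C1 has covered 43% of the way to its product bond order, and C5-C4 has covered 28% of the way to its product bond order. The two forming bonds have made 35% of their change in bond order on average. The structure has a synchronicity of 0.79 at the transition state. The blind forecast that the transition state would be central does not hold: the transition state is early.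

Now for the energies: what follows is enthalpy at ωB97M-V/def2-TZVP on geometries from B3LYP-D3(BJ)/def2-SVP in the gas phase wherever nothing else is named, with each barrier counted from the separated molecules. Take the frontier orbitals first, where partner A has the HOMO of partner A at -7.2 eV at B3LYP-D3(BJ)/def2-SVP and the LUMO of partner A at -1.8 eV at B3LYP-D3(BJ)/def2-SVP. Partner B has the HOMO of partner B at -7.8 eV at B3LYP-D3(BJ)/def2-SVP and the LUMO of partner B at -3.9 eV at B3LYP-D3(BJ)/def2-SVP. Which pairing lies closer? The gap from the HOMO of partner B to the LUMO of partner A at B3LYP-D3(BJ)/def2-SVP, 6.0 eV, is larger than the gap from the HOMO of partner A to the LUMO of partner B at B3LYP-D3(BJ)/def2-SVP, 3.3 eV. What does it cost to bend the partners into place? The electronic distortion energy of partner B at B3LYP-D3(BJ)/def2-SVP in the gas phase, 12.5 kcal/mol, is smaller than that of partner A, 21.8 kcal/mol. The 21.8 kcal/mol of electronic energy to distort partner A, the 12.5 kcal/mol of electronic energy to distort partner B and the electronic interaction energy of -23.6 kcal/mol between them add up to the barrier of 10.7 kcal/mol in electronic energy above the separated molecules at B3LYP-D3(BJ)/def2-SVP in the gas phase. The step as a whole comes with a -38.7 kcal/mol reaction energy in enthalpy between the separate, relaxed molecules of the two sides at ωB97M-V/def2-TZVP//B3LYP-D3(BJ)/def2-SVP in the gas phase. And how high is the climb? The calculation arrives at an 18.8 kcal/mol barrier in enthalpy above the separated molecules at ωB97M-V/def2-TZVP//B3LYP-D3(BJ)/def2-SVP in the gas phase. The blind forecast of 21.0 kcal/mol for the barrier in enthalpy above the separated molecules at ωB97M-V/def2-TZVP//B3LYP-D3(BJ)/def2-SVP in the gas phase was 2.2 kcal/mol too high.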